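Look at the two partners as drawn, and start with what stands on the atoms that react. In `O=c1o[cH:2][c:6](Cl)[cH:5][cH:4]1` you have a six-membered ring that holds one ring oxygen, with a carbonyl carbon right beside it. C2 carries a hydrogen and is bonded to the ring oxygen. C4 also carries a hydrogen, and its neighbour is the carbonyl carbon. Between these two atoms lie C5, with its hydrogen, and C6, which bears the chlorine; you can see that C6 is bonded to C2 and C5 to C4. In `CC(=O)[C:9]#[CH:3]` the triple bond runs between C9 and C3. C9 carries the acetyl group, and C3 is the end of the chain, with a hydrogen on it. The product as drawn is `CC(=O)[C:9]1=[CH:3][C@H:2]2OC(=O)[C@@H:4]1[CH:5]=[C:6]2Cl`.

As drawn, from left to right, this step is a Diels-Alder reaction of a 2-pyrone with an alkyne.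

Now read the bonds off the drawing. Two bonds form, C4-C9 and C2-C3, so the old six-membered ring gains a bridge of two carbons, C9 and C3. In the product you find C9-C3 drawn as a double bond and C5-C6 drawn as a double bond, and the chlorine remains on C6.

One word on what you will read next: the bond orders are of Wiberg's kind, in the IAO basis. And for the numbers, the level is B3LYP-D3(BJ)/def2-SVP in the gas phase and the energies are given in electronic energy, unless something else is named; a barrier is counted from the complex of the two partners.

Now watch C4-C9 and C2-C3: 4% into the stretch of the path in which the bonds change, the electronic energy at B3LYP-D3(BJ)/def2-SVP in the gas phase stands at 10.9 kcal/mol above the complex of the two partners; C4-C9 is 2.78 Å long (bond order 0.04), C2-C3 is 2.49 Å long (0.08).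

Where does the transition state lie? The transition state is reached at 34% of the stretch of the path in which the bonds change. How high is it? The climb comes to a 20.7 kcal/mol barrier at B3LYP-D3(BJ)/def2-SVP in the gas phase, in electronic energy, above the complex of the two partners. Beside it stands a 23.6 kcal/mol barrier at ωB97M-V/def2-TZVP//B3LYP-D3(BJ)/def2-SVP in the gas phase, in electronic energy, above the complex of the two partners. Early or late? Early or late is judged here by the bond orders: on average the two forming bonds have come 32% of their way at the transition state (early under 40%, late over 60%), which makes it early; the place on the way, in per cent of the stretch, is a second measure.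

Do the two new bonds change together or one after the other? Along the path C2-C3 changes before C4-C9. And at the transition state itself, which of them has come further? At the transition state, C4-C9 is less advanced than C2-C3. You can also put a place on each bond: C2-C3 reaches half of its change at 37% of the stretch of the path in which the bonds change, and C4-C9 reaches half of its change at 60% of that stretch. Along the path the bonds change in one stage.

Turn to the atoms C2, C3, C4 and C9 once again: 50% into the stretch of the path in which the bonds change, the electronic energy at B3LYP-D3(BJ)/def2-SVP in the gas phase stands at 15.0 kcal/mol above the complex of the two partners; C4-C9 is 2.38 Å long (bond order 0.38), C2-C3 is 1.76 Å long (0.74).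

The path goes on beyond the point at 50% of that stretch: the energy there is still 49.6 kcal/mol above the minimum at the product end of the path. For the whole step, the calculation gives a -34.6 kcal/mol reaction energy at B3LYP-D3(BJ)/def2-SVP in the gas phase, in electronic energy, between the minima at the two ends of the path.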